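`CO/[CH:7]=[CH:5]\[CH:6]=[CH2:4].N#C[C:1]#[C:2]C#N>>CO[C@H:7]1[CH:5]=[CH:6][CH2:4][C:1](C#N)=[C:2]1C#N`

`Cl/[CH:7]=[CH:5]\[CH:6]=[CH2:4].N#C[C:1]#[C:2]C#N>>N#C[C:1]1=[C:2](C#N)[C@@H:7](Cl)[CH:5]=[CH:6][CH2:4]1`

Read from left to right, both reactions drawn here are of one class: each is a Diels-Alder reaction with an alkyne as the dienophile.

The single change between the two structures is the group on C7: the methoxy member carries a methoxy group there, the chloro member a chlorine atom. All other atoms of the two drawings are identical. In each member the diene is a butadiene chain with the carbons in the sequence C7, C5, C6, C4; C5-C7 and C4-C6 are its double bonds, C6-C5 is the single bond between them, and C4 is an unsubstituted methylene end. The partner in both reactions is one alkyne, with the triple bond C1-C2 and a cyano group on each of C1 and C2. Two bonds form, C4-C1 and C7-C2, and no bond breaks outright. C5-C7 drops to a single bond, C4-C6 drops to a single bond, and C6-C5 rises to a double bond. C1-C2, a triple bond in the alkyne, is a double bond in the product. The varied group stands directly on a reacting atom, as C7 is one end of the new bond C7-C2. Each product is a six-membered carbon ring in which C4 is a methylene group and C7 bears hydrogen and the varied group, with the two cyano groups on the ring double bond.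

Which barrier is the lower is said only for gaps over 1.0 kcal/mol; all barriers here are electronic energies from one level, B3LYP-D3(BJ)/def2-SVP; the geometries come from the gas phase for both media; the two barriers have the same kind of zero: the separated molecules.

In the gas phase the barrier is 9.2 kcal/mol for the methoxy member and 17.2 kcal/mol for the chloro member; between the two lies a gap of 8.0 kcal/mol, the methoxy member being the lower.

In a conductor-like polarizable continuum model of toluene, the methoxy member has a barrier of 8.0 kcal/mol and the chloro member one of 16.0 kcal/mol: the methoxy member has the lower barrier, by 8.0 kcal/mol.

From the gas phase to the conductor-like model of toluene the methoxy member's barrier moves by -1.2 kcal/mol and the chloro member's by -1.2 kcal/mol; the gap, the chloro member's barrier less the methoxy member's, stays at +8.0 kcal/mol: unchanged to the tenth.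

Taking the counted pairs of the class together, 95 pairs of 130 reactions, the median size of a barrier's move is 0.5 kcal/mol, that of a gap's move 0.2 kcal/mol; 0.4 kcal/mol or less is the move of eight gaps in ten; 60 of the pairs have a gap that is called in the gas phase: in the conductor-like model of toluene the order is kept in 58 of these, turned round in none and too close to call in 2; the count takes in this pair too.

Turning to a further pair of the class, carry the gap over from the gas phase to the conductor-like model of toluene unchanged and allow 0.4 kcal/mol, which covers eight cases of ten; a single barrier is another matter: its median move, 0.5 kcal/mol, is at least twice the gap's, 0.2 kcal/mol; what is counted is what the change of medium does to a pair's gap, not the error of the continuum model.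

With 0.0 kcal/mol, the move of this pair's gap lies within the allowance of 0.4 kcal/mol; the order of the two holds, with the methoxy member the lower in the gas phase as in the conductor-like model of toluene.

How often such an estimate holds was counted on some computed cases of the class; for further cases it may hold less often.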